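`COC(=O)[C:4]1=[C:1](c2ccc(Cl)cc2)[CH2:6][N:7]=[N:2][CH2:3]1`

Methyl ester on C4, para-chlorophenyl on C1, plain methylene ends at C3 and C6: `COC(=O)[C:4]1=[C:1](c2ccc(Cl)cc2)[CH2:6][N:7]=[N:2][CH2:3]1>>COC(=O)[C:4]([C:1](c1ccc(Cl)cc1)=[CH2:6])=[CH2:3].[N:7]#[N:2]`.

The step drawn here, read from left to right, is a retro-Diels-Alder loss of dinitrogen from a 3,6-dihydropyridazine to a diene.

Notes to self, atom by atom. The reactant `COC(=O)[C:4]1=[C:1](c2ccc(Cl)cc2)[CH2:6][N:7]=[N:2][CH2:3]1` is a six-membered ring holding two adjacent nitrogens. Going round it: C4, C1, C6, N7, N2, C3, and then C4 again. As drawn, the ring has two double bonds, one between C4 and C1 and one between N7 and N2. C4 carries the ester through its carbonyl carbon, and none of the ester's own bonds changes between the two sides of the drawing. C1 carries the aryl ring, with the chlorine para to the point of attachment, and that ring also comes through unchanged. C3 and C6 each carry two hydrogens and each is bonded to one nitrogen: C3 to N2, C6 to N7.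

The two ends of the ring are different, then. C3 stands next to the ester-bearing carbon, and C6 stands next to the aryl-bearing carbon. The ester sits on one of the two inner carbons and the aryl group on the other, while the methylene ends carry no substituent.

Two bonds break: C6-N7 and C3-N2. Both are ring bonds between carbon and nitrogen. No pair of atoms that was unbonded in the reactant becomes bonded in the products, and everything else on the list of changes is a change of order. N2-N7 rises to a triple bond. C6-C1 rises to a double bond. C4-C3 rises to a double bond. C1-C4 drops to a single bond.

The two nitrogens leave as `N#N`. The four carbons C3, C4, C1 and C6 stay connected as an open chain, the diene `[CH2:3]=[C:4]([C:1](=[CH2:6])c1ccc(Cl)cc1)C(=O)OC`. In it, C3 and C6 are terminal methylene groups, and the inner carbons C4 and C1 still hold the ester and the aryl group exactly where the ring held them.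

At B3LYP-D3(BJ)/def2-SVP in the gas phase: electronic energies, counted from the minimum at the reactant end of the path; a bond's progress is the share made of its change in Wiberg bond order between the path's two ends.

10.1 kcal/mol is the barrier, -31.8 kcal/mol the reaction energy.

At the saddle point C6-N7 measures 1.96 Å (bond order 0.51) and C3-N2 measures 1.73 Å (bond order 0.65).

The 274 steps of its class, computed alike, have a median of 38% for how far the two breaking bonds have come at the saddle point, and eight of ten lie between 35% and 41%; here it is 39% on the mean: this step lies inside that span.

Cut in two at their median reaction energy, -31.5 kcal/mol, these steps stand so: the more downhill half has its saddle points at a median of 38%, the other half at 39%: within a point of each other: in this class the two halves do not part; this step is of the more downhill half.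

Three classes, computed alike and ordered by their median reaction energies, each with that median and, behind it, the median of how far the bonds have come at its saddle points: this step's own class, 274 steps: -31.5 kcal/mol, 38%; 251 steps of the kind a [2+2] cycloaddition of two ketenes to a 4-alkylidene beta-lactone (the diketene type): -30.8 kcal/mol, 33%; 71 steps of the kind a 1,3-dipolar cycloaddition of nitrous oxide to an alkene: +0.9 kcal/mol, 42%.

On a next step of this step's class allow for 3 points to either side of the class's median: eight of ten or more of its steps lie within that. This step's reaction energy is better taken from ωB97M-V/def2-TZVP, which on the same geometries gives -37.5 kcal/mol. At ωB97M-V/def2-TZVP the median reaction energy for this step's class would be about -36 kcal/mol in place of -31.5 kcal/mol. At ωB97M-V/def2-TZVP the median reaction energy for the 1,3-dipolar cycloaddition of nitrous oxide to an alkene would be about -5 kcal/mol in place of +0.9 kcal/mol, so over half of the steps counted for it are downhill, not uphill.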